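Look at the reactant with me, `C[C:8]12[NH:4][CH:1]=[N:6][C:5]1(O)[CH2:2]2`, and read off what sits where. You see two fused rings that share the bond between C8 and C5. The small ring holds three carbons: C8, C5 and the methylene carbon C2. The other ring holds five atoms: C8, N4, C1, N6 and C5. C8 bears a methyl group, C5 bears a hydroxyl group, N4 carries a hydrogen, and C1 is drawn with a double bond to N6.

Now put the product beside it: `[H]/[N:4]=[CH:1]/[N:6]=[C:5](/O)[C:8](C)=[CH2:2]`. What is gone? Both rings. C5-C2 breaks, which opens the three-membered ring, and C8-N4 breaks, which opens the five-membered ring. The shared bond between C8 and C5 stays, so the product is one open chain. What do the drawings show for the remaining bonds? C8-C2 rises to a double bond, which leaves C2 as a terminal methylene end. C1-N4 rises to a double bond, C1-N6 drops to a single bond, and C5-N6 rises to a double bond. Count the reacting atoms, C2, C8, N4, C1, N6 and C5, and you find a ring of six in which the six changing bonds stand one next to the other.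

That leaves you with questions. How long are the two breaking bonds at the saddle point? How much bonding does each keep there? What does the step cost?

Lengths come to begin with: the calculation gives 2.14 Å for C5-C2 and 1.78 Å for C8-N4 at the transition state. Before you ask about bond orders, one convention: bond orders are Wiberg bond orders in the IAO basis and charges are IAO charges, at B3LYP-D3(BJ)/def2-SVP on the data set's geometries. How much bonding remains in the two breaking bonds? The calculation finds that the bond order of C5-C2 at the transition state, 0.37, is smaller than that of C8-N4, 0.59. On the share of its change that each has made: C5-C2 has made 60% of its change in bond order at the transition state, and C8-N4 has made 41% of its change in bond order. And the average? According to the calculation, the two breaking bonds have made 51% of their change in bond order on average, and this is a central transition state.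

What of the four bonds that only change their order? In the carbon part the calculation gives C8-C2 with a bond order of 1.24 at the transition state. Around the nitrogen atoms it gives C1-N4 with a bond order of 1.54, C1-N6 with a bond order of 1.36 and C5-N6 with a bond order of 1.29.

Where does charge sit on the two carbons that part? The calculation puts -0.47 e on C2 and 0.37 e on C5.

Now you are ready for energies, and here the convention is this: the level is B3LYP-D3/TZVP in the gas phase and the energies are given in electronic energy, unless something else is named; a barrier is counted from the reactant as the data set optimised it on its own. The RGD1 data set reports no path followed from this saddle point at a DFT level; it assigned the saddle point to this reaction with a trained classifier; the energies, at B3LYP-D3/TZVP, are the set's own, and the bond orders and charges are ours, at B3LYP-D3(BJ)/def2-SVP on the set's geometries. The data set lists this step in the opposite direction: the side told here as the reactant is the one that it lists as the product, and the barrier told here is counted from the data set's own energies of the saddle point and of that side. How high is the climb? The calculation gives a 43.7 kcal/mol barrier in electronic energy at B3LYP-D3/TZVP in the gas phase (above the reactant as the data set optimised it on its own). How do the two sides compare? The calculation gives a -8.3 kcal/mol reaction energy in electronic energy at B3LYP-D3/TZVP in the gas phase (between the molecules of the two sides, each as the data set optimised it on its own). And the way back? For that the calculation gives a 52.0 kcal/mol reverse barrier in electronic energy at B3LYP-D3/TZVP in the gas phase (above the product as the data set optimised it on its own).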